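The reaction as drawn, `C[c:3]1[cH:7][cH:1]c(=O)o[cH:9]1.FC(F)(F)[C:5]#[CH:8]>>C[C:3]1=[CH:7][C@@H:1]2C(=O)O[C@H:9]1[CH:8]=[C:5]2C(F)(F)F`, asks for two new bonds, C1-C5 and C9-C8, and breaks none. In the same step C7-C3 rises to a double bond, C1-C7 and C3-C9 drop to a single bond, and C5-C8 drops to a double bond. One partner is changed and nothing else: `C#CC(F)(F)F` carries a trifluoromethyl group, `C#Cc1ccccn1` a 2-pyridyl group, and in `C[c:3]1[cH:7][cH:1]c(=O)o[cH:9]1.c1ccc([C:5]#[CH:8])nc1>>C[C:3]1=[CH:7][C@H:1]2C(=O)O[C@@H:9]1[CH:8]=[C:5]2c1ccccn1` the rest stands unchanged. Both groups sit on C5, an atom that gains a bond, while C8 at the other end of the triple bond carries a hydrogen.

Nothing can be claimed yet, and three things have to be known. Does the swap touch the barrier at all? Does it touch the two new bonds alike, or the one at C5 differently from the one at C8? And does it reach the end of the step?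

The barrier comes first, and a barrier needs a stated convention: what follows is electronic energy at ωB97M-V/def2-TZVP on geometries from B3LYP-D3(BJ)/def2-SVP in the gas phase wherever nothing else is named, with each barrier counted from the separated molecules. Going from the trifluoromethyl member to the 2-pyridyl member raises the barrier in electronic energy above the separated molecules at ωB97M-V/def2-TZVP//B3LYP-D3(BJ)/def2-SVP in the gas phase by 1.2 kcal/mol, from 19.7 kcal/mol to 20.9 kcal/mol. That is one number for the whole step, and the bonds have to be looked at singly.

How far a bond has come needs a yardstick, and here bond orders are Wiberg bond orders in the IAO basis, at B3LYP-D3(BJ)/def2-SVP. The group stands on C5. The bond to inspect now is C1-C5, the one at the carbon that bears the group. How far has it come at each transition state? The share of its change in bond order that C1-C5 has made at the transition state of the 2-pyridyl member, 19%, is smaller than that at the transition state of the trifluoromethyl member, 29%. Then the other new bond: how far has C9-C8 come in each member? The share of its change in bond order that C9-C8 has made at the transition state of the trifluoromethyl member, 33%, is smaller than that at the transition state of the 2-pyridyl member, 46%. Which of the two has come further inside the 2-pyridyl member? At the transition state of the 2-pyridyl member, C9-C8 is further along than C1-C5.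

What has become of the progress of the two bonds on average? The mean share of their change in bond order that the two forming bonds have made at the transition state of the trifluoromethyl member, 31%, and that at the transition state of the 2-pyridyl member, 33%, are about the same. And how evenly do the two bonds change? The synchronicity at the transition state of the 2-pyridyl member, 0.59, is smaller than that at the transition state of the trifluoromethyl member, 0.93. Where does the saddle point stand between the two ends of the path? The transition state is early in both members. And the far end of the step, the drawn products? The reaction energy in electronic energy between the separate, relaxed molecules of the two sides at ωB97M-V/def2-TZVP//B3LYP-D3(BJ)/def2-SVP in the gas phase for the trifluoromethyl member, -47.7 kcal/mol, is lower than that for the 2-pyridyl member, -44.0 kcal/mol.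

One worry remains, about the energies themselves. What of the barriers at the level used for the geometries? The barrier in electronic energy above the separated molecules at B3LYP-D3(BJ)/def2-SVP in the gas phase for the trifluoromethyl member, 15.5 kcal/mol, and that for the 2-pyridyl member, 15.3 kcal/mol, are about the same.

Does the barrier go along with the share of its change in bond order that C9-C8 has made?

In this pair the lower barrier in electronic energy above the separated molecules at ωB97M-V/def2-TZVP//B3LYP-D3(BJ)/def2-SVP in the gas phase goes with the smaller share of its change in bond order that C9-C8 has made at the transition state.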